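`CC/[CH:2]=[N+:9](/C)[O-:8].FC(F)[C:5]#[CH:4]>>CC[C@@H:2]1[N:9](C)[O:8][CH:4]=[C:5]1C(F)F`

`C=C/[CH:2]=[N+:9](/C)[O-:8].FC(F)[C:5]#[CH:4]>>C=C[C@H:2]1[N:9](C)[O:8][CH:4]=[C:5]1C(F)F`

One class holds both reactions shown: taken from left to right as drawn, either one is a 1,3-dipolar cycloaddition of a nitrone to an alkyne.

Both reactions share one partner on the left-hand side, the terminal alkyne with its C5-C4 triple bond, C5 bearing the difluoromethyl group and C4 a hydrogen. Its partner in both is a nitrone: C2 is doubly bonded to N9, N9 carries a methyl group and a positive formal charge, and O8, bonded to N9, carries the negative one. The right-hand side of each reaction is a single neutral molecule, with C2, N9, O8, C4 and C5 joined in a ring of five atoms. Two bonds stand there that the left-hand side lacks: C2-C5 forms between the nitrone carbon and the substituted alkyne carbon, and O8-C4 forms between the nitrone oxygen and the terminal alkyne carbon. No bond is lost outright. C2-N9 drops to a single bond, and C5-C4, a triple bond on the left, is a double bond on the right. The one group changed is the substituent on C2: an ethyl group in the ethyl member, a vinyl group in the vinyl member. It sits directly on an atom whose bonds change, C2 itself, on both sides: at the carbon end of the nitrone on the left, and on the ring carbon bonded to N9 and C5 on the right.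

The level B3LYP-D3(BJ)/def2-SVP and the gas phase are common to the four reaction energies; either member's reaction energy is a difference between the separate, relaxed molecules of the two sides: right-hand side less left-hand side; lower means further towards the negative; at 1.0 kcal/mol or less apart, two reaction energies are too close to call; structures are not part of the comparison: reactants and products are those of B3LYP-D3(BJ)/def2-SVP, and so are the harmonic frequencies; the zero-point-corrected energy of a molecule is its electronic energy together with what its harmonic vibrations hold at absolute zero.

The reaction energies in electronic energy are -56.3 kcal/mol (the ethyl member) and -49.0 kcal/mol (the vinyl member): the ethyl member is lower in reaction energy by 7.3 kcal/mol.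

Taken in the zero-point-corrected energy, the reaction energy is -52.3 kcal/mol in the ethyl member's case and -45.3 kcal/mol in the vinyl member's; the two differ by 7.0 kcal/mol, with the ethyl member the lower.

Run the vinyl member's reaction forwards and the ethyl member's backwards, on paper: the energy of that exchange is the vinyl member's reaction energy less the ethyl member's.

Between electronic energy and the zero-point-corrected energy the shifts in reaction energy are +4.0 kcal/mol for the ethyl member, +3.7 kcal/mol for the vinyl member; that takes the difference from +7.3 kcal/mol to +7.0 kcal/mol: a change of 0.3 kcal/mol.

For this class the count runs over 301 pairs, which draw on 307 reactions: one reaction energy shifts by 4.0 kcal/mol and a pair's difference by 0.2 kcal/mol (median sizes); in eight pairs out of ten the difference changes by 0.4 kcal/mol at most; 193 pairs can be ranked in electronic energy, and in the zero-point-corrected energy the ranking is unchanged in 187, reversed in none and lost, as too close, in 6; this pair is part of that count.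

For one more pair from the class, the difference in electronic energy is kept as the estimate in the zero-point-corrected energy, with 0.4 kcal/mol either way covering eight cases out of ten; in 187 of the 193 ranked pairs the lower member stays the same; single reaction energies are shifted at least twice as much, 4.0 kcal/mol against 0.2 kcal/mol in the median; agreement between the two settings is counted; the accuracy of the harmonic treatment is a separate matter.

For this pair the rule is off by 0.3 kcal/mol, a miss within the 0.4 kcal/mol that covers eight pairs in ten; in electronic energy as in the zero-point-corrected energy, the lower reaction energy belongs to the ethyl member.

How often such an estimate holds was counted on some computed cases of the class; for further cases it may hold less often.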